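You have this on the board: `O=[c:4]1[o:7][n:8][c:2](-[c:1]2ccc(-c3ccccc3Cl)cc2)[o:5]1>>O=[C:4]=[O:7].Clc1ccccc1-c1cc[c:1]([N:8]=[C:2]=[O:5])cc1`. The forecaster reasoned that the ring would open at N8-O7, its weakest link.

The step drawn here, read from left to right, is a loss of carbon dioxide from a dioxazolone to an isocyanate (the Lossen type).

What does the drawing itself show you? The reactant holds a five-membered ring. Its atoms run C4, O7, N8, C2, O5, and C2 carries the aryl group through C1. C1-N8 forms, and C1-C2, N8-O7 and C4-O5 break.

Now think along with the forecast. The forecaster reasoned that N8-O7 should stretch first. The forecaster judged C4-O5 to be an ordinary ester-type bond that should follow and lag. The forecaster pictured N8-O7 as clearly stretched at the transition state and C4-O5 as stretched less. How high should the climb be? The forecaster argued that the barrier would be paid for in two bonds weakening at once and a bridged aryl group on the move. And where on the path should the saddle point sit? The forecaster reasoned that bond breaking would be advanced in one bond only and that the aryl shift would hardly have begun. The forecaster concluded that the transition state would be central.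

Now the calculation. Where does N8-O7 start, and where has it got to at the saddle point? The optimised structures run from N8-O7 at 1.41 Å at the reactant end of the path to N8-O7 at 1.94 Å at the transition state. The forecast of 1.95 Å for N8-O7 is 0.01 Å longer than the calculated value and counts as a hit.

And C4-O5? The path takes it from C4-O5 at 1.38 Å at the reactant end of the path to C4-O5 at 2.06 Å at the transition state. The forecast of 1.70 Å for C4-O5 is 0.36 Å shorter than the calculated value.

The two bonds at C1 remain. The computed path carries C1-C2 from C1-C2 at 1.46 Å at the reactant end of the path to C1-C2 at 1.53 Å at the transition state. The saddle point has C1-N8 at 2.13 Å, and the path ends with C1-N8 at 1.39 Å at the product end of the path.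

Lengths of different bonds are hard to set side by side, so you need a common measure. For that, note that the charges are IAO charges and the bond orders are of Wiberg's kind, in the IAO basis, at B3LYP-D3(BJ)/def2-SVP. The bond order of N8-O7 at the transition state, 0.34, is smaller than that of C1-C2, 0.85, and the bond order of C4-O5 at the transition state, 0.23, is smaller than that of N8-O7, 0.34. The saddle point also carries O7-C4 with a bond order of 1.66 at the transition state and C2-O5 with a bond order of 1.48.

What about the charges on the two ring oxygens? The path takes you from a charge of -0.30 e on O5 at the reactant end of the path to a charge of -0.46 e on O5 at the transition state. On the other oxygen it runs from a charge of -0.21 e on O7 at the reactant end of the path to a charge of -0.31 e on O7 at the transition state.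

How far has each bond come? N8-O7 has covered 66% of the way to its product bond order, and C4-O5 has covered 76% of the way to its product bond order. The forecast that C4-O5 would lag behind N8-O7, with breaking advanced in one bond only, does not hold at the transition state. C1-N8 has covered 16% of the way to its product bond order, and C1-C2 has covered 21% of the way to its product bond order. The four forming and breaking bonds have made 45% of their change in bond order on average, with a synchronicity of 0.61 at the transition state.

So where does the saddle point stand? The blind forecast that the transition state would be central holds: the transition state is central.

As for the sequence, along the path N8-O7 changes before C1-N8, and along the path C4-O5 changes before C1-C2. The path runs in one stage.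

That leaves the energy, and one convention comes before it: barriers are counted from the minimum at the reactant end of the path; unless something else is named they are given in free energy (harmonic, 1 M), in the gas phase, at PBE0-D3(BJ)/def2-TZVP//B3LYP-D3(BJ)/def2-SVP. The whole step comes out at a reaction energy of -45.4 kcal/mol in free energy (harmonic, 1 M) between the minima at the two ends of the path at PBE0-D3(BJ)/def2-TZVP//B3LYP-D3(BJ)/def2-SVP in the gas phase.

And the climb? The calculation gives a 41.8 kcal/mol barrier in free energy (harmonic, 1 M) above the minimum at the reactant end of the path at PBE0-D3(BJ)/def2-TZVP//B3LYP-D3(BJ)/def2-SVP in the gas phase. The blind forecast of 31.0 kcal/mol for the barrier in free energy (harmonic, 1 M) above the minimum at the reactant end of the path at PBE0-D3(BJ)/def2-TZVP//B3LYP-D3(BJ)/def2-SVP in the gas phase lies 10.8 kcal/mol under the calculated value.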